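Reading the reactant `CC(=O)c1ccc[c:3]([N:7]=[N+:6]=[N-:2])[n:1]1` off the page: a pyridine ring with two groups, one on each carbon flanking the ring nitrogen N1. On C3 is the azide group, a chain of three nitrogens running from C3 through N7 and N6 out to N2. On the other flanking carbon, which carries no label, is an acetyl group, attached through its carbonyl carbon. So N1 has the azide on one side and the acetyl on the other. The remaining three ring carbons each carry a hydrogen and play no part in the drawn change.

The labelled form is worth keeping at hand: `CC(=O)c1ccc[c:3]([N:7]=[N+:6]=[N-:2])[n:1]1`. Formal charges as drawn: plus on N6, minus on N2, and none on N7, which is bonded to C3 and N6. N2 is the free end of the chain, bonded to N6 alone. N1 has two neighbours, C3 and the acetyl-bearing carbon.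

The whole change, one molecule in and one out: `CC(=O)c1ccc[c:3]([N:7]=[N+:6]=[N-:2])[n:1]1>>CC(=O)c1ccc[c:3]2[n:7][n:6][n:2][n:1]12`. The free end of the azide bonds to the ring nitrogen: N1-N2 forms, the one new bond, and nothing breaks as drawn. The links C3-N7 and N6-N2 remain as parts of the new ring.

The product is `CC(=O)c1ccc[c:3]2[n:7][n:6][n:2][n:1]12`, with no formal charges as drawn. It is bicyclic: a five-membered ring of four nitrogens and one carbon, fused to the six-membered pyridine ring. The two rings share C3 and N1. N1 is now the fusion nitrogen, bonded to C3, N2 and the acetyl-bearing carbon. The acetyl group ends up on the six-membered ring, on the carbon right next to N1, with its carbonyl as in the reactant.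

A card of this reaction's class is counted over 40 reactions that we have computed ourselves, each with a path that joins its two ends; each is, as drawn, an azide-tetrazole ring closure; all of them start from a 2-azidopyridine with a group at position 6. The level is ωB97M-V/def2-TZVP//B3LYP-D3(BJ)/def2-SVP in the gas phase, the energies are electronic, and a barrier counts from the minimum at the reactant end of the path. Eight of ten barriers of the card lie between 19.6 kcal/mol and 22.3 kcal/mol; the median is 20.2 kcal/mol. As an estimate for a member left out, the median of the others has a mean absolute error of 0.9 kcal/mol; for 88% of the members it lies within two kcal/mol. Made without this reaction, the estimate is 20.2 kcal/mol. The calculation gives a barrier of 20.7 kcal/mol. Among the card's barriers this one lies inside the span that holds eight of ten. The estimate came out 0.5 kcal/mol too low, a miss about as large as the card's mean error of 0.9 kcal/mol. At the saddle point, for N1-N2 the card's middle eight tenths run from 1.89 Å to 1.98 Å, the card's estimate is 1.96 Å, the calculated length 1.95 Å. By how far its bonds have changed, this is an early transition state.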